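The bonds to be made and broken can be read from `CCC[C:9]#[C:2][CH2:6][O:1][S:8]c1ccccc1>>CCC[C:9](=[C:2]=[CH2:6])[S@@:8](c1ccccc1)=[O:1]`: C9-S8 is new on the product side, and C6-O1 is gone. As drawn, from left to right, this step is a [2,3]-sigmatropic rearrangement of a propargylic sulfenate to an allenyl sulfoxide. On the left stands an open chain of five reacting atoms, C9, C2, C6, O1 and S8, in that sequence. C9 and C2 share a triple bond; C9 carries a straight propyl chain, and C2 carries no hydrogen. C6 is a methylene carbon joined to C2 and to O1. O1 is a bridging oxygen with a single bond to C6 and a single bond to S8, and S8 is a divalent sulfur that bears a phenyl ring. On the right stands an allene, with C2 as its central carbon and C6 as its methylene end. C2-C6 rises to a double bond, and the C9-C2 triple bond drops to a double bond. C9, the other allene end, bears the propyl chain and S8. O1 is now terminal: O1-S8 rises to a double bond as drawn. S8 has three neighbours, namely C9, O1 and the ipso carbon of the phenyl ring, and it is drawn as a stereocentre of one configuration. Neither side carries a formal charge. By reaction energy is meant the difference between the reactant and the product, each at its lowest located minimum; electronic energies in the gas phase are used throughout; both levels are run on one set of geometries, from B3LYP-D3(BJ)/def2-SVP. This step's reaction energy reads 8.6 kcal/mol at B3LYP-D3(BJ)/def2-SVP and -3.0 kcal/mol at B3LYP-D3(BJ)/def2-TZVP: the reaction energy shifts by -11.6 kcal/mol; the reaction energy's sign turns between the two levels. Among the 89 steps counted for this class, the shift has its median at -11.8 kcal/mol; -12.8 kcal/mol to -11.3 kcal/mol holds eight of ten; this step, one of those counted, lies inside that span. For a further step of this class, the class's rule gives that step's reaction energy at B3LYP-D3(BJ)/def2-TZVP as the one at B3LYP-D3(BJ)/def2-SVP less 11.8 kcal/mol, give or take 1.0 kcal/mol, that span's farthest reach from its median; the margin is on the shift between the two levels alone, not on how accurate either level is. For this step the rule yields 8.6 kcal/mol less 11.8 kcal/mol, that is -3.2 kcal/mol; the calculation at B3LYP-D3(BJ)/def2-TZVP has -3.0 kcal/mol, a gap of 0.2 kcal/mol, inside the margin.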